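Let us start at the reactant end, where you have two separate molecules and every bond is still as drawn. One is `CC[C:1]#[N+:8][O-:7]`: an ethyl group on C1, then N8 with its formal positive charge, then O7 with its formal negative charge. The other is `CO/[CH:6]=[CH:4]/C=O`: an alkene whose C6 bears the methoxy group and whose C4 bears the aldehyde group. The product is `CC[C:1]1=[N:8][O:7][C@H:4](C=O)[C@H:6]1OC`, and in it you can trace a ring of five atoms: C1, N8, O7, C4 and C6.

What has to happen to get there? Read it off the drawings. C1-C6 forms. O7-C4 forms. The triple bond C1-N8 drops to a double bond, and the alkene bond C6-C4 drops to a single bond. At the transition state the reacting atoms form a ring of five atoms, and the aldehyde's carbonyl group is s-cis to the alkene bond C6-C4.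

That leaves you with questions which the drawings alone leave open. How high is the barrier? Where on the path does the transition state lie? And do the two new bonds close together, or one after the other? Let us walk the path and see.

Two conventions are needed for the walk. On energies, what follows is electronic energy at B3LYP-D3(BJ)/def2-SVP in the gas phase wherever nothing else is named, with each barrier counted from the complex of the two partners. On the bonds, charges are IAO charges and bond orders are Wiberg bond orders in the IAO basis.

Now stand near the start of the stretch and look at the two gaps that are to close, the carbon-carbon one and the oxygen-carbon one. How wide are they, and what does the energy say there? In the calculation, 2% into the stretch of the path in which the bonds change, the electronic energy at B3LYP-D3(BJ)/def2-SVP in the gas phase stands at 11.3 kcal/mol above the complex of the two partners; C1-C6 is 2.44 Å long (bond order 0.07), O7-C4 is 2.60 Å long (0.04).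

Next, look for the top. Where is it? As computed, the transition state comes at 34% of the stretch of the path in which the bonds change. How high is it? The path's own summit is a 20.2 kcal/mol barrier in electronic energy above the complex of the two partners at B3LYP-D3(BJ)/def2-SVP in the gas phase. Taking the same geometries to the second method yields a 22.5 kcal/mol barrier in electronic energy above the complex of the two partners at ωB97M-V/def2-TZVP//B3LYP-D3(BJ)/def2-SVP in the gas phase.

Past the summit, keep your eye on the same two contacts. Which lengths do they have now, and where does the energy stand relative to the complex you began from? On the product side of the top, 75% into the stretch of the path in which the bonds change, the electronic energy at B3LYP-D3(BJ)/def2-SVP in the gas phase stands at 3.0 kcal/mol above the complex of the two partners; C1-C6 is 1.58 Å long (bond order 0.88), O7-C4 is 1.94 Å long (0.61).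

You have now seen both bonds at two places, with their lengths and bond orders side by side, so set the pairs against each other yourself. One question is still open: what is the sequence of the two closures? The optimised path settles it: along the path C1-C6 changes before O7-C4.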